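Faced with `C[Se@:8](=[O:9])[C@:6]1(C2CCCC2)CC[CH2:2]1>>C[Se:8][OH:9].C1CCC([C:6]2=[CH:2]CC2)C1`, the forecaster thought that O9 would reach over to H2 on C2 and that the C6-Se8 bond would loosen in the same motion.

The step drawn here, read from left to right, is a selenoxide syn elimination.

The starting material is a cyclobutane, a four-membered carbon ring. One ring carbon carries both a cyclopentyl group and a selenium atom, and that selenium also holds a methyl group and an oxygen. That ring carbon is C6, the selenium is Se8, the oxygen is O9, and C2 is the ring carbon next to C6 that holds H2. On paper the job is simple to read: H2-O9 forms, H2-C2 breaks and C6-Se8 breaks. C2-C6 rises to a double bond, and Se8-O9 drops to a single bond. The selenium leaves with its methyl group, the oxygen and the hydrogen as `C[Se]O`, and the carbon part stays behind as the cyclobutene `C1=C(C2CCCC2)CC1`.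

The forecaster reasoned that a fully substituted carbon such as C6 should give up selenium readily, since that bond should be long and weak and the new alkene should carry an extra alkyl group. That should push the barrier down. The four-membered ring was also expected to hold H2, C2, C6 and Se8 close to a syn arrangement, just what a cyclic transition state would want. Against this, the forecaster reasoned that the alkene would have to form inside the small ring, at some cost as C2 and C6 flattened. The forecaster judged that the two helpful points would outweigh the third. For the geometry, the forecaster assumed that H2-C2 and C6-Se8 would both be stretched at the transition state and that neither would be severed. The forecaster concluded that this would make the transition state central, neither clearly early nor late.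

Now to the calculation, starting with the cost of the step. The level is ωB97M-V/def2-TZVP//B3LYP-D3(BJ)/def2-SVP in the gas phase, the energies are given in electronic energy and a barrier is counted from the reactant at its lowest located minimum, unless something else is named. The climb comes out as a 28.0 kcal/mol barrier in electronic energy above the reactant at its lowest located minimum at ωB97M-V/def2-TZVP//B3LYP-D3(BJ)/def2-SVP in the gas phase. The blind forecast of 20.0 kcal/mol for the barrier in electronic energy above the reactant at its lowest located minimum at ωB97M-V/def2-TZVP//B3LYP-D3(BJ)/def2-SVP in the gas phase came out 8.0 kcal/mol too low. For the whole step, the calculation has a 7.0 kcal/mol reaction energy in electronic energy between the separate, relaxed molecules of the two sides at ωB97M-V/def2-TZVP//B3LYP-D3(BJ)/def2-SVP in the gas phase.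

Next come the bonds themselves, beginning with the hydrogen on the move. The computed path takes it from H2-C2 at 1.10 Å at the reactant end of the path to H2-C2 at 1.31 Å at the transition state. The forecast of 1.35 Å for H2-C2 came out 0.04 Å too long, which counts as a hit.

On the selenium side, the path runs from C6-Se8 at 2.02 Å at the reactant end of the path to C6-Se8 at 2.56 Å at the transition state. The forecast of 2.35 Å for C6-Se8 came out 0.21 Å too short.

The bond to oxygen appears as H2-O9 at 1.30 Å and ends as H2-O9 at 0.98 Å at the product end of the path. The optimised saddle point also has an angle H2-C2-C6-Se8 of 2° at the transition state.

Lengths are one measure, and electrons are another. By bond order is meant the Wiberg bond order in the IAO basis, by charge the IAO charge, at B3LYP-D3(BJ)/def2-SVP. The hydrogen sits between its two partners with an H2-C2 bond order of 0.50 at the transition state and an H2-O9 bond order of 0.39. Two of the remaining bonds in the ring show a C6-Se8 bond order of 0.39 and a C2-C6 bond order of 1.29.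

The charges tell of selenium taking back electrons: the path takes Se8 from a charge of 1.05 e on Se8 at the reactant end of the path to a charge of 0.66 e on Se8 at the transition state. Its oxygen goes from a charge of -0.88 e on O9 at the reactant end of the path to a charge of -0.72 e on O9 at the transition state, and C6 goes from a charge of -0.10 e on C6 at the reactant end of the path to a charge of 0.04 e on C6 at the transition state.

How far has each bond come at the top? H2-C2 stands at 48% of its change in bond order, and H2-O9 stands at 46% of its change in bond order. C6-Se8 stands at 52% of its change in bond order. The three forming and breaking bonds have made 49% of their change in bond order on average, with a synchronicity of 0.96 at the transition state. The path runs in one stage. The blind forecast that the transition state would be central holds: the transition state is central.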